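`COC[C@H:3](C)[C:7](=O)[N:9]=[N+:5]=[N-:4]>>COC[C@H:3](C)[N:9]=[C:7]=O.[N:5]#[N:4]`

`COC(=O)O[C@@H:3](C)[C:7](=O)[N:9]=[N+:5]=[N-:4]>>COC(=O)O[C@@H:3](C)[N:9]=[C:7]=O.[N:5]#[N:4]`

One class holds both reactions shown: taken from left to right as drawn, either one is a Curtius rearrangement.

One group separates the two structures: on C3 the methoxymethyl member carries a methoxymethyl group, joined through its methylene carbon, and the methoxycarbonyloxy member carries a methoxycarbonyloxy group, joined through an oxygen atom. On the left-hand side of each reaction stands one molecule, a carbonyl azide: C3 is bonded to the carbonyl carbon C7, C7 to N9, and N9 opens the chain of N9, N5 and N4, with a positive formal charge on N5 and a negative one on N4. On the right-hand side stand two molecules: an isocyanate, in which N9 lies between C3 and C7, and dinitrogen, made up of N5 and N4. In both reactions C3-N9 is a new bond, and C3-C7 and N9-N5 are lost. C7-N9, a single bond on the left, rises to a double bond on the right. N5-N4 is drawn double on the left and triple on the right, and neither atom keeps a formal charge. On the left-hand side the changed group stands on C3, one of the atoms whose bonds change, with C7 as the neighbouring atom; on the right-hand side it stands on C3 with N9 as the neighbour.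

Both reaction energies are defined alike: the difference between the separate, relaxed molecules of the two sides, with the left-hand side subtracted; the four reaction energies are electronic energies, computed at B3LYP-D3(BJ)/def2-SVP; reaction energies are ranked with their signs, the more negative being the lower, and not ranked at 1.0 kcal/mol or less apart; reactants and products keep their gas-phase structures, and the solvent model is applied to these in a single-point calculation. In the gas phase the reaction energy of the methoxymethyl member is -46.1 kcal/mol and that of the methoxycarbonyloxy member -47.9 kcal/mol; the difference comes to 1.8 kcal/mol, and the lower value belongs to the methoxycarbonyloxy member. In a conductor-like polarizable continuum model of acetonitrile the methoxymethyl member shows a reaction energy of -46.1 kcal/mol, the methoxycarbonyloxy member one of -46.7 kcal/mol: a difference of 0.6 kcal/mol, too close to call. Subtracting the methoxymethyl member's reaction energy from the methoxycarbonyloxy member's gives the energy of a formal exchange: the methoxycarbonyloxy member's reaction forwards, the methoxymethyl member's backwards. As the medium changes, the methoxymethyl member's reaction energy shifts by 0.0 kcal/mol, the methoxycarbonyloxy member's by +1.2 kcal/mol; that takes the difference from -1.8 kcal/mol to -0.6 kcal/mol: a change of 1.2 kcal/mol. Within the class (297 counted pairs from 203 reactions), 0.4 kcal/mol is the median size of a difference's change, 0.6 kcal/mol that of a reaction energy's shift; in eight pairs out of ten the change is 0.9 kcal/mol or less; a lower member can be named in the gas phase in 148 pairs: in the conductor-like model of acetonitrile the same member is lower in 124, the other in none, and the call is too close in 24; this pair is part of that count. For one more pair from the class, the difference in the conductor-like model of acetonitrile can be put equal to the one in the gas phase, a rule that is off by 0.9 kcal/mol or less eight times out of ten; the lower member stays the lower in 124 of 148 pairs that can be ranked; the 0.4 kcal/mol of a difference compares with 0.6 kcal/mol for a reaction energy on its own: larger, though not double; the 0.9 kcal/mol reflects how the differences scatter, not how accurate the continuum model is. The rule, applied to this pair, misses by 1.2 kcal/mol, outside the 0.9 kcal/mol allowed; the methoxycarbonyloxy member lies lower in the gas phase, while in the conductor-like model of acetonitrile no lower member can be named.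

How often such an estimate holds was counted on some computed cases of the class; for further cases it may hold less often.

With the geometries unchanged, a better level, ωB97M-V/def2-TZVP, gives gas-phase reaction energies of -55.1 kcal/mol for the methoxymethyl member and -57.5 kcal/mol for the methoxycarbonyloxy member.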